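The frontier orbital energies open this case, and they belong to the two molecules of the reaction `CCC(C)(C)[C:5]#[CH:6].C1CO[BH:1]O1>>CCC(C)(C)[C:5](=[CH2:6])[B:1]1OCCO1`, in which partner A is `[CH:6]#[C:5]C(C)(C)CC`, which bears C5 and C6, and partner B is `[BH:1]1OCCO1`, which bears B1 and H1. The calculation places the HOMO of partner A at -7.3 eV at B3LYP-D3(BJ)/def2-SVP and the LUMO of partner A at 1.3 eV at B3LYP-D3(BJ)/def2-SVP. Opposite these stand the HOMO of partner B at -7.8 eV at B3LYP-D3(BJ)/def2-SVP and the LUMO of partner B at 0.8 eV at B3LYP-D3(BJ)/def2-SVP. Which partner, then, offers electrons to which? The orbitals speak to that question through their separations: the gap from the HOMO of partner A to the LUMO of partner B at B3LYP-D3(BJ)/def2-SVP, 8.1 eV, is smaller than the gap from the HOMO of partner B to the LUMO of partner A at B3LYP-D3(BJ)/def2-SVP, 9.1 eV. Whether charge moves in that sense stays open until the saddle point is reached.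

As drawn, from left to right, this step is a hydroboration of an alkyne by a free monomeric borane, boron and hydrogen adding to one side over four centres.

The structures set out what has to happen. In partner A, C5 and C6 are joined by a triple bond. C6 is the terminal carbon and carries one hydrogen, and C5 carries a quaternary carbon with two methyl groups and an ethyl group. Partner B has a five-membered ring with two oxygen atoms. B1 is bonded to both ring oxygens and to H1. On the way to the product, C5-B1 forms, C6-H1 forms, B1-H1 breaks, and C5-C6 drops to a double bond. Boron thus ends on the carbon next to the quaternary centre, and the hydrogen ends on the terminal carbon. Three questions stand open. Do these changes pass through an intermediate? How long are the bonds at the saddle point? How far has each of them come?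

On the intermediate, the path has a single stage. The optimised saddle point has 1.77 Å for C5-B1 and 1.71 Å for C6-H1 and 1.27 Å for B1-H1 at the transition state. The end values of these bonds are B1-H1 at 1.20 Å at the reactant end of the path, C5-B1 at 1.56 Å at the product end of the path and C6-H1 at 1.09 Å.

To say how far each bond has travelled, a convention is needed: the bond orders are of Wiberg's kind, in the IAO basis and the charges are IAO charges, at B3LYP-D3(BJ)/def2-SVP. At the transition state, C5-B1 is further along than C6-H1. In figures, C5-B1 has covered 53% of the way to its product bond order at the transition state, and C6-H1 has covered 17% of the way to its product bond order. For the bond that breaks, B1-H1 has covered 31% of the way to its product bond order. Between the alkyne carbons, the optimised structure has a bond order of 2.21 for C5-C6. Where does this place the saddle point between reactant and product? On average the three forming and breaking bonds stand at 34% of their change in bond order, and the saddle point is early. What of the electrons asked about at the outset? Partner A has given up 0.24 e of charge at the transition state, and partner B has taken up 0.24 e of charge at the transition state.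

With the geometry settled, the height remains. Energies are given in electronic energy at ωB97M-V/def2-TZVP//B3LYP-D3(BJ)/def2-SVP in the gas phase and a barrier is counted from the separated molecules, unless something else is named. The calculation arrives at a 32.6 kcal/mol barrier at ωB97M-V/def2-TZVP//B3LYP-D3(BJ)/def2-SVP in the gas phase, in electronic energy, above the separated molecules. Does a continuum medium move that figure? At B3LYP-D3(BJ)/def2-SVP, in electronic energy, the SMD (solvation model based on density) continuum model of acetonitrile in place of the gas phase moves the barrier, counted from the separated molecules, by 0.9 kcal/mol: the two values count as about the same. Where does the step end? Formation of `C=C(B1OCCO1)C(C)(C)CC` comes with a -46.7 kcal/mol reaction energy at ωB97M-V/def2-TZVP//B3LYP-D3(BJ)/def2-SVP in the gas phase, in electronic energy, between the separate, relaxed molecules of the two sides.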